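In `n1cc(nc(-c2c(c(ccc2)OC)F)c1)CN(C1CC1)[C:1](=[O:8])[O:7][C:2](C)([CH3:9])C>>c1cc(c(F)c(-c2cncc(n2)CN([C:1]([OH:8])=[O:7])C2CC2)c1)OC.C[C:2](C)=[CH2:9]`, the bond to be made is O8-H9, and the bonds to be broken are O7-C2 and C9-H9. As drawn, the step is a loss of isobutene from a tert-butyl carbamate. On the left, C1 carries O8, O7 and a nitrogen; that nitrogen also bears a cyclopropyl ring and a methylene group linked to the larger ring system. O7 joins C1 to C2. Besides C9, C2 carries two methyl groups, and C9, a third methyl carbon, carries H9. None of the bonds to be made or broken lies in the cyclopropyl ring or in the aromatic rings beyond the methylene group. H9 is bonded to C9 on the left and to O8 on the right. The drawn structures also demand changes among the heavy atoms: C1-O8 becomes a single bond, C1-O7 becomes double, and C2-C9 becomes a double bond.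

What is open can be put as questions. How far apart are O7 and C2 at the saddle point? Does H9 lie nearer to C9 or to O8 there? In the reactant, the computed structure shows O7-C2 measuring 1.46 Å at the reactant end of the path and C9-H9 at 1.09 Å in the path's first minimum. The saddle point has lengths of 1.38 Å for O8-H9 and 2.15 Å for O7-C2 and 1.26 Å for C9-H9. In the product, the computed structure places O8-H9 at 0.98 Å at the product end.

Throughout, GFN2-xTB supplied the Wiberg bond orders. What bonding do these atom pairs share at the saddle point, and what of the bonds around C1? For the two bonds to H9, the computation finds a bond order of 0.29 for O8-H9 in the transition state and a bond order of 0.54 for C9-H9. On the carbon side of O7, the same structure has a bond order of 0.23 for O7-C2 and a bond order of 1.35 for C2-C9. Around C1, it shows a bond order of 1.34 for C1-O8 and a bond order of 1.40 for C1-O7.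

How high does the barrier lie, and where does the step finish? Behind both geometries and energies stands OrbMol v2, a neural network potential. The potential was built to copy ωB97M-V with def2-TZVPD. Every electronic energy holds a correction from a small network taught on like steps at the potential's target DFT level. As for the energies, the measure is gas-phase electronic energy, from the minimum at the start of the path. This step has a 41.8 kcal/mol barrier. For the overall change, the calculation arrives at an energy of reaction of 10.9 kcal/mol between the minima at either end, with the products still together as one complex. The barrier comes from a single initial conformer. Electronic energies contain no zero-point energy, and a hydrogen moves in this step.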